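Student: How close must the two ends of this cation come before the ring starts to close, and what does that climb cost?

Tutor: Start from the drawing: `F/[CH:2]=[C:3](\Cl)[CH+][CH:9]=[CH2:7]>>F[C@H:2]1[CH2:7][CH+:9]C=[C:3]1Cl`.

Walk along the open chain. C2 carries the fluorine and is double-bonded to C3, which carries the chlorine. C3 is joined to the carbon drawn with the positive charge, and that carbon leads to C9, which is double-bonded to the methylene end, C7. On the right, the chain has become a five-membered ring, and the positive charge is now drawn on C9.

As drawn, from left to right, this step is a 4 pi electrocyclic ring closure of a pentadienyl cation.

One bond forms, C7-C2, and none breaks. In the drawing, C3-C2 drops to a single bond, and so does C7-C9, while the bond from C3 to the central carbon of the chain rises to a double bond. Fluorine therefore sits on a reacting atom, and chlorine sits on the atom beside it. That leaves several questions open. How far apart are C7 and C2 at the top of the path? How much of the new bond exists there? Do its two ends carry different charges, and do those charges shift during the climb? How high is the top, and where does the step end?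

Begin with the distance. The optimised structures show C7-C2 at 2.35 Å at the transition state, against C7-C2 at 1.54 Å at the product end of the path.

Now for the bonding across that gap. The bond orders are of Wiberg's kind, in the IAO basis and the charges are IAO charges, at B3LYP-D3(BJ)/def2-SVP. Here we meet C7-C2 with a bond order of 0.30 at the transition state. C7-C2 has covered 24% of the way to its product bond order. Of the two bonds drawn double in the reactant, the calculation has C7-C9 with a bond order of 1.49 and C3-C2 with a bond order of 1.30. The saddle point is early, and the path has a single stage.

What about the two ends themselves? The open chain has a charge of -0.13 e on C7 at the reactant end of the path and a charge of 0.30 e on C2. Next come a charge of -0.17 e on C7 at the transition state and a charge of 0.26 e on C2.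

Now the height of the climb. Energies are given in electronic energy at ωB97M-V/def2-TZVP//B3LYP-D3(BJ)/def2-SVP in the gas phase, unless something else is named, and a barrier is counted from the reactant at its lowest located minimum. For this closure, the calculation arrives at a barrier in electronic energy above the reactant at its lowest located minimum at ωB97M-V/def2-TZVP//B3LYP-D3(BJ)/def2-SVP in the gas phase that comes to 10.8 kcal/mol.

And where does the step end? The closed ring comes with a -17.9 kcal/mol reaction energy in electronic energy between the separate, relaxed molecules of the two sides at ωB97M-V/def2-TZVP//B3LYP-D3(BJ)/def2-SVP in the gas phase.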